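The step to read is `C/[C:6](=[CH:4]/[CH:1]=[CH:3]\[CH:7]=[CH2:10])[CH2:5]C>>C[C:6](/[CH:4]=[CH:1]\[CH:3]=[CH:7]/[CH3:10])=[CH:5]/C`. C5 is a saturated carbon that carries H5, a second hydrogen and a methyl group, and it is bonded to C6. C6 bears a methyl group of its own and starts the chain C6, C4, C1, C3, C7, C10. That chain stops at C10, a methylene end with no substituent beyond its two hydrogens.

What kind of step is this? As drawn, from left to right, this step is a [1,7]-sigmatropic hydrogen shift.

Which bonds change? H5-C10 forms and H5-C5 breaks. C5-C6, C4-C1 and C3-C7 each rise to a double bond, while C6-C4, C1-C3 and C7-C10 each drop to a single bond. In the product C10 is a methyl carbon and C5 is an alkene carbon that keeps its methyl group.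

What should the climb cost, judged from the drawing? The forecaster reasoned that the cis arrangement in the reactant would bring C5 and C10 close enough for the hydrogen to bridge them. It pictured a cyclic and delocalized transition state with the two carbons held in place by the triene framework. The forecaster expected the methyl group on C5 to weaken the breaking carbon-hydrogen bond and to help the unsaturation developing at C5. It thought the methyl group on C6 would work against the shift in that transition state.

Which side should lie lower? The forecaster reasoned that the product would swap the terminal alkene at C7-C10 for a disubstituted internal one. It expected conjugation to remain and the more substituted alkenes to bring a gain. The forecaster thought the cis arrangement in the product would offset part of that gain. On balance the product should lie below the reactant.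

How high is the climb? What follows is electronic energy at ωB97M-V/def2-TZVP on geometries from B3LYP-D3(BJ)/def2-SVP in the gas phase wherever nothing else is named, with each barrier counted from the reactant at its lowest located minimum. The calculation finds a 28.6 kcal/mol barrier in electronic energy above the reactant at its lowest located minimum at ωB97M-V/def2-TZVP//B3LYP-D3(BJ)/def2-SVP in the gas phase. The blind forecast of 24.0 kcal/mol for the barrier in electronic energy above the reactant at its lowest located minimum at ωB97M-V/def2-TZVP//B3LYP-D3(BJ)/def2-SVP in the gas phase lies 4.6 kcal/mol under the calculated value.

From where is the barrier counted? A second starting point is the minimum at the reactant end of the path. From there the saddle point has a 22.6 kcal/mol barrier in electronic energy above the minimum at the reactant end of the path at ωB97M-V/def2-TZVP//B3LYP-D3(BJ)/def2-SVP in the gas phase.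

What does the level of theory do to the count? Keeping the structures of the saddle point and of the minima on both sides as B3LYP-D3(BJ)/def2-SVP gave them, the barrier in electronic energy above the reactant at its lowest located minimum in the gas phase is 23.0 kcal/mol at B3LYP-D3(BJ)/def2-SVP, 28.1 kcal/mol at B3LYP/6-31G(d), 26.5 kcal/mol at M06-2X/6-311+G(d,p), 26.4 kcal/mol at ωB97X-D/6-311+G(d,p) and 28.6 kcal/mol at ωB97M-V/def2-TZVP. Step by step, in electronic energy in the gas phase, the change from B3LYP-D3(BJ)/def2-SVP to B3LYP/6-31G(d)//B3LYP-D3(BJ)/def2-SVP raises the barrier, counted from the reactant at its lowest located minimum, by 5.1 kcal/mol. Next, in electronic energy in the gas phase, the change from B3LYP-D3(BJ)/def2-SVP to M06-2X/6-311+G(d,p)//B3LYP-D3(BJ)/def2-SVP raises the barrier, counted from the reactant at its lowest located minimum, by 3.5 kcal/mol. Then, in electronic energy in the gas phase, the change from B3LYP-D3(BJ)/def2-SVP to ωB97X-D/6-311+G(d,p)//B3LYP-D3(BJ)/def2-SVP raises the barrier, counted from the reactant at its lowest located minimum, by 3.4 kcal/mol.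

Does a surrounding continuum move the saddle point? Going from the gas phase to a conductor-like polarizable continuum model of acetonitrile at B3LYP-D3(BJ)/def2-SVP, in electronic energy, moves the barrier, counted from the reactant at its lowest located minimum, by 0.9 kcal/mol, which counts as about the same, and going from the gas phase to the SMD (solvation model based on density) continuum model of acetonitrile at B3LYP-D3(BJ)/def2-SVP, in electronic energy, moves the barrier, counted from the reactant at its lowest located minimum, by 0.8 kcal/mol, which counts as about the same. The remaining two models come next: going from the gas phase to a conductor-like polarizable continuum model of toluene at B3LYP-D3(BJ)/def2-SVP, in electronic energy, moves the barrier, counted from the reactant at its lowest located minimum, by 0.5 kcal/mol, which counts as about the same, and going from the gas phase to the SMD (solvation model based on density) continuum model of toluene at B3LYP-D3(BJ)/def2-SVP, in electronic energy, moves the barrier, counted from the reactant at its lowest located minimum, by 0.4 kcal/mol, which counts as about the same.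

Where does the step lead? The path ends on a reaction energy in electronic energy between the minima at the two ends of the path at B3LYP-D3(BJ)/def2-SVP in the gas phase that comes to -4.2 kcal/mol. The calculation also reaches a reaction energy in electronic energy between the minima at the two ends of the path at ωB97M-V/def2-TZVP//B3LYP-D3(BJ)/def2-SVP in the gas phase that comes to -3.9 kcal/mol. Its final figure is a reaction energy in electronic energy between the separate, relaxed molecules of the two sides at ωB97M-V/def2-TZVP//B3LYP-D3(BJ)/def2-SVP in the gas phase that comes to 2.5 kcal/mol. The blind forecast of -3.0 kcal/mol for the reaction energy in electronic energy between the separate, relaxed molecules of the two sides at ωB97M-V/def2-TZVP//B3LYP-D3(BJ)/def2-SVP in the gas phase lies 5.5 kcal/mol under the calculated value.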